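The path starts at the minimum of the bridged bicycle `FC(F)(F)C(F)(F)[C@H]1C[C@@H:1]2[N:7]=[N:4][C@@:9]1(c1ccccc1Cl)[N:6]=[N:2]2`. Its bridgeheads are C1, which bears a hydrogen, and C9, which bears the ortho-chlorophenyl group. Three bridges of two atoms each join them: the nitrogen pair N7-N4, the nitrogen pair N6-N2, and a carbon pair made of a methylene group and a ring carbon bearing the pentafluoroethyl group. C9 is bonded to N6 and N4, and C1 is bonded to N2 and N7.

The step as drawn is `FC(F)(F)C(F)(F)[C@H]1C[C@@H:1]2[N:7]=[N:4][C@@:9]1(c1ccccc1Cl)[N:6]=[N:2]2>>FC(F)(F)C(F)(F)[C@H]1C[CH:1]=[N:7][N:4]=[C:9]1c1ccccc1Cl.[N:2]#[N:6]`. The step drawn here, read from left to right, is a retro-Diels-Alder loss of dinitrogen from the bridged adduct of an azine and an alkene or allene.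

Reading the two sides against each other, C9-N6 and N2-C1 break, and N6 and N2 leave as dinitrogen, `N#N`. In what remains, C9-N4 rises to a double bond, C1-N7 rises to a double bond, and N7-N4 drops to a single bond. C9 keeps the ortho-chlorophenyl group and C1 keeps its hydrogen. The organic product is `FC(F)(F)C(F)(F)[C@H]1CC=NN=C1c1ccccc1Cl`, which keeps a six-membered ring. The two bridgeheads carry different groups, so the two breaking bonds are different in the drawing. The drawing gives no energies and no sequence for these changes; those stay open as questions, to be taken up in turn along the path.

What follows is electronic energy at B3LYP-D3(BJ)/def2-SVP in the gas phase, with each barrier counted from the minimum at the reactant end of the path, wherever nothing else is named. Throughout, bond orders are Wiberg bond orders in the IAO basis. The atoms to watch are the bridgeheads C9 and C1, each with its bond into the N6-N2 pair: 2% into the stretch of the path in which the bonds change, the electronic energy at B3LYP-D3(BJ)/def2-SVP in the gas phase stands at 2.2 kcal/mol above the minimum at the reactant end of the path; C9-N6 is 1.56 Å long (bond order 0.90), N2-C1 is 1.51 Å long (0.93).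

Where does the transition state lie? The transition state comes at 31% of the stretch of the path in which the bonds change. How high is it? The calculation finds a 10.7 kcal/mol barrier in electronic energy above the minimum at the reactant end of the path at B3LYP-D3(BJ)/def2-SVP in the gas phase. Beside it stands a 13.1 kcal/mol barrier in electronic energy above the minimum at the reactant end of the path at ωB97M-V/def2-TZVP//B3LYP-D3(BJ)/def2-SVP in the gas phase.

Do C9-N6 and N2-C1 change together or one after the other? Along the path C9-N6 and N2-C1 change together. Along the path the bonds change in one stage. How do the two bonds stand at the transition state itself? C9-N6 and N2-C1 are about equally far along at the transition state. How far have the bond changes come there? Judged by how far the bond changes have come at the transition state, 44% on average (under 40% early, over 60% late), the transition state is central; the per cent of the stretch says where it lies on the way, which is another measure.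

The same two bonds, C9-N6 and N2-C1, are the ones to read once more: 98% into the stretch of the path in which the bonds change, the electronic energy at B3LYP-D3(BJ)/def2-SVP in the gas phase stands at 17.5 kcal/mol below the minimum at the reactant end of the path; C9-N6 is 2.42 Å long (bond order 0.06), N2-C1 is 2.50 Å long (0.05).

The path goes on beyond the point at 98% of that stretch: the energy there is still 19.0 kcal/mol above the minimum at the product end of the path. The step as a whole has a reaction energy of -36.5 kcal/mol in electronic energy between the minima at the two ends of the path at B3LYP-D3(BJ)/def2-SVP in the gas phase.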